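`COC(=O)[CH:1]=[N+:2]=[N-:5].C[C:3]#[C:8]Br`

Notes to self on the ring where the bonds change. At the saddle point the reacting atoms C1, N2, N5, C3 and C8 form a ring of five atoms, with the ester carbonyl group s-cis to the C1-N2 double bond. The whole step is `COC(=O)[CH:1]=[N+:2]=[N-:5].C[C:3]#[C:8]Br>>COC(=O)[C@H:1]1[N:2]=[N:5][C:3](C)=[C:8]1Br`. One partner is `COC(=O)[CH:1]=[N+:2]=[N-:5]`: C1 carries a hydrogen and the ester group and is joined to N2, which carries the formal positive charge, and N5 at the end of the chain carries the negative one. The other partner is `C[C:3]#[C:8]Br`, with a methyl group on C3 and bromine on C8. Two new bonds close the ring: C1-C8 forms and N5-C3 forms. As drawn, C1-N2 drops to a single bond, and the triple bond C8-C3 ends as a double bond in `COC(=O)[C@H:1]1[N:2]=[N:5][C:3](C)=[C:8]1Br`. Bromine stays on C8, next to the carbon with the ester group, and the methyl group stays on C3, next to N5.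

The saddle point and the minima on both sides were optimised at B3LYP-D3(BJ)/def2-SVP; every other level is a single point on those geometries. Convention for these notes: unless something else is named, an energy here is an electronic energy at B3LYP-D3(BJ)/def2-SVP in the gas phase, and a barrier is counted from the separated molecules.

Questions to keep open while reading on. What does going to each of the other levels do to the barrier, and by how much? What does the dispersion term alone contribute?

Shifts come before barriers, one level after another. With the other basis set and the dispersion term kept, going from B3LYP-D3(BJ)/def2-SVP to B3LYP-D3(BJ)/6-31G(d)//B3LYP-D3(BJ)/def2-SVP, in electronic energy in the gas phase, lowers the barrier, counted from the separated molecules, by 1.6 kcal/mol. With that basis set and the dispersion term left out, going from B3LYP-D3(BJ)/def2-SVP to B3LYP/6-31G(d)//B3LYP-D3(BJ)/def2-SVP, in electronic energy in the gas phase, raises the barrier, counted from the separated molecules, by 6.3 kcal/mol. For the dispersion term by itself, at B3LYP-D3(BJ)/def2-SVP, in electronic energy, the D3(BJ) dispersion term lowers the barrier, counted from the separated molecules, by 7.9 kcal/mol. Next level: going from B3LYP-D3(BJ)/def2-SVP to PBE0-D3(BJ)/def2-TZVP//B3LYP-D3(BJ)/def2-SVP, in electronic energy in the gas phase, raises the barrier, counted from the separated molecules, by 2.5 kcal/mol. Final one of the set: going from B3LYP-D3(BJ)/def2-SVP to ωB97M-V/def2-TZVP//B3LYP-D3(BJ)/def2-SVP, in electronic energy in the gas phase, raises the barrier, counted from the separated molecules, by 4.6 kcal/mol.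

How high is the barrier itself at each level? To have them side by side: on the geometries optimised at B3LYP-D3(BJ)/def2-SVP, the saddle point's and those of the minima on both sides, the barrier in electronic energy above the separated molecules in the gas phase comes to 16.3 kcal/mol at B3LYP-D3(BJ)/def2-SVP, 22.6 kcal/mol at B3LYP/6-31G(d), 24.2 kcal/mol at B3LYP/def2-SVP, 14.7 kcal/mol at B3LYP-D3(BJ)/6-31G(d), 18.8 kcal/mol at PBE0-D3(BJ)/def2-TZVP and 20.9 kcal/mol at ωB97M-V/def2-TZVP.

And the energy of the reaction, in the same spirit? The geometry's own level has a reaction energy of -49.3 kcal/mol in electronic energy between the separate, relaxed molecules of the two sides at B3LYP-D3(BJ)/def2-SVP in the gas phase. The single points with the other basis set yield a reaction energy of -53.8 kcal/mol in electronic energy between the separate, relaxed molecules of the two sides at B3LYP-D3(BJ)/6-31G(d)//B3LYP-D3(BJ)/def2-SVP in the gas phase. The calculation also finds a reaction energy of -46.2 kcal/mol in electronic energy between the separate, relaxed molecules of the two sides at B3LYP/6-31G(d)//B3LYP-D3(BJ)/def2-SVP in the gas phase. Alongside it stands a reaction energy of -41.7 kcal/mol in electronic energy between the separate, relaxed molecules of the two sides at B3LYP/def2-SVP//B3LYP-D3(BJ)/def2-SVP in the gas phase. Then comes a reaction energy of -53.8 kcal/mol in electronic energy between the separate, relaxed molecules of the two sides at PBE0-D3(BJ)/def2-TZVP//B3LYP-D3(BJ)/def2-SVP in the gas phase. The set closes with a reaction energy of -51.8 kcal/mol in electronic energy between the separate, relaxed molecules of the two sides at ωB97M-V/def2-TZVP//B3LYP-D3(BJ)/def2-SVP in the gas phase.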